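Which bonds have to be made, and which broken, in `C/[N:2]=[N+:4](\C)[N-:7]C(=O)C(F)(F)F.COC(=O)O[CH:8]=[CH2:6]>>COC(=O)O[C@H:8]1[N:2](C)[N:4](C)[N:7](C(=O)C(F)(F)F)[CH2:6]1`?

As drawn, from left to right, this step is a 1,3-dipolar cycloaddition of an azimine to an alkene.

N2-C8 is a new bond and N7-C6 is a new bond. These two form, and the drawing shows no bond cut in two. N2-N4 drops to a single bond, and C8-C6 drops to a single bond.

What is the molecule with the three nitrogens? It is an open chain, N2, N4, N7. N2 carries a methyl group and is joined by a double bond to N4. N4, the middle atom, carries the second methyl group and the formal positive charge. N7 carries the formal negative charge and a trifluoroacetyl group, bonded through the carbonyl carbon of that group.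

What is its partner? It is an alkene of two carbons, C8 and C6. C8 bears one hydrogen and the methoxycarbonyloxy group, bonded through an oxygen atom. C6 is a methylene end with two hydrogens.

What stands on the product side? One molecule stands there, with a ring of five atoms: C8, N2, N4, N7, C6, and back to C8. Three nitrogens lie in a row in this ring, and two carbons complete it.

Which atoms are neighbours in that ring? The methyl-bearing N2 stands next to C8, the carbon with the oxygen substituent. The trifluoroacetyl-bearing N7 stands next to the methylene carbon C6.

What has become of the charges and of C8? N4 has three single bonds, to N2, to N7 and to its methyl group, and neither N4 nor N7 carries a formal charge. C8 has four different neighbours, hydrogen, oxygen, N2 and C6, and is drawn as a stereocentre of one configuration.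

By reaction energy is meant the difference between the separate, relaxed molecules of the two sides; both levels are run on one set of geometries, from B3LYP-D3(BJ)/def2-SVP; the comparison is of electronic energies in the gas phase.

For this step the calculation gives a reaction energy of -52.9 kcal/mol at B3LYP-D3(BJ)/def2-SVP and of -41.4 kcal/mol at B3LYP-D3(BJ)/def2-TZVP: the reaction energy shifts by +11.5 kcal/mol.

For this class (232 counted steps), the shift has its median at +10.0 kcal/mol; +8.5 kcal/mol to +11.5 kcal/mol holds eight of ten; this step, one of those counted, lies at the upper end of that span.

Given a further step of the class, the class's rule gives its reaction energy at B3LYP-D3(BJ)/def2-TZVP as the one at B3LYP-D3(BJ)/def2-SVP plus 10.0 kcal/mol, allowing 1.5 kcal/mol (how far the span above reaches from its median); the margin is on the shift between the two levels alone, not on how accurate either level is.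

Applied to this step, the rule turns -52.9 kcal/mol into -42.9 kcal/mol (plus 10.0 kcal/mol); the calculation at B3LYP-D3(BJ)/def2-TZVP has -41.4 kcal/mol, 1.5 kcal/mol away, inside the margin. With the geometries unchanged, a better level, ωB97M-V/def2-TZVP, gives this step a reaction energy of -53.6 kcal/mol.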